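How high is the barrier for this ring to lose its sulfur dioxide, and which number should I call the barrier?

Let us begin with the drawing: `CCC(=O)[C:2]1=[C:5](OC)[CH2:4][S:1](=O)(=O)[CH2:6]1>>CCC(=O)[C:2]([C:5](OC)=[CH2:4])=[CH2:6].O=[S:1]=O`. The ring in it has five atoms. S1 carries two oxygens and is joined to two methylene carbons, C4 and C6. C4 sits next to C5, and C6 sits next to C2. C2 bears the propanoyl group, C5 bears the methoxy group, and these two carbons share the ring double bond. Both C4-S1 and C6-S1 break. C4-C5 rises to a double bond, C2-C6 rises to a double bond, and C5-C2 drops to a single bond.

As drawn, from left to right, this step is a cheletropic loss of sulfur dioxide from a 3-sulfolene to a diene.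

Before any calculation, what could one say from the structures? The forecaster assumed that this step would need heating. The forecaster reasoned that the propanoyl and methoxy groups would touch neither breaking bond, and it thought that they should change the barrier only slightly. It expected the propanoyl group to help C6 take on alkene character and to nudge the barrier down a touch. For the energy of the whole step, the forecaster reasoned that two lost carbon-sulfur bonds, set against one extra carbon-carbon pi bond and a stable sulfur dioxide, would leave the balance uphill. It thought that the two groups would steady the reactant and that this would push the balance further uphill.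

Now we turn to the calculation, and first to its convention. What follows is electronic energy at ωB97M-V/def2-TZVP on geometries from B3LYP-D3(BJ)/def2-SVP in the gas phase wherever nothing else is named, with each barrier counted from the reactant at its lowest located minimum.

The calculation gives a 35.6 kcal/mol barrier in electronic energy above the reactant at its lowest located minimum at ωB97M-V/def2-TZVP//B3LYP-D3(BJ)/def2-SVP in the gas phase. On the height of this step, the blind forecast of 37.0 kcal/mol for the barrier in electronic energy above the reactant at its lowest located minimum at ωB97M-V/def2-TZVP//B3LYP-D3(BJ)/def2-SVP in the gas phase was 1.4 kcal/mol too high, which counts as a hit.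

Your second question begins with the start of the count. Take the path itself as that start, and the figure is a 31.9 kcal/mol barrier in electronic energy above the minimum at the reactant end of the path at ωB97M-V/def2-TZVP//B3LYP-D3(BJ)/def2-SVP in the gas phase.

Next, keep the geometries and change the level. On the geometries optimised at B3LYP-D3(BJ)/def2-SVP, the saddle point's and those of the minima on both sides, the barrier in electronic energy above the reactant at its lowest located minimum in the gas phase comes to 22.9 kcal/mol at B3LYP-D3(BJ)/def2-SVP, 27.9 kcal/mol at B3LYP-D3(BJ)/def2-TZVP, 32.4 kcal/mol at M06-2X/6-31G(d), 30.9 kcal/mol at ωB97X-D/def2-SVP and 35.6 kcal/mol at ωB97M-V/def2-TZVP.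

Each of these can also be read as a shift against the level that made the geometries. Set against B3LYP-D3(BJ)/def2-SVP, B3LYP-D3(BJ)/def2-TZVP//B3LYP-D3(BJ)/def2-SVP raises the barrier, counted from the reactant at its lowest located minimum, by 5.0 kcal/mol, both in electronic energy in the gas phase. Likewise, set against B3LYP-D3(BJ)/def2-SVP, M06-2X/6-31G(d)//B3LYP-D3(BJ)/def2-SVP raises the barrier, counted from the reactant at its lowest located minimum, by 9.5 kcal/mol, both in electronic energy in the gas phase. In the same way, set against B3LYP-D3(BJ)/def2-SVP, ωB97X-D/def2-SVP//B3LYP-D3(BJ)/def2-SVP raises the barrier, counted from the reactant at its lowest located minimum, by 8.0 kcal/mol, both in electronic energy in the gas phase.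

What remains is where the step leads. The path ends with a 9.9 kcal/mol reaction energy in electronic energy between the minima at the two ends of the path at ωB97M-V/def2-TZVP//B3LYP-D3(BJ)/def2-SVP in the gas phase. The geometry's own level gives a -4.6 kcal/mol reaction energy in electronic energy between the minima at the two ends of the path at B3LYP-D3(BJ)/def2-SVP in the gas phase. The separated molecules show an 18.0 kcal/mol reaction energy in electronic energy between the separate, relaxed molecules of the two sides at ωB97M-V/def2-TZVP//B3LYP-D3(BJ)/def2-SVP in the gas phase. The blind forecast of 15.0 kcal/mol for the reaction energy in electronic energy between the separate, relaxed molecules of the two sides at ωB97M-V/def2-TZVP//B3LYP-D3(BJ)/def2-SVP in the gas phase was 3.0 kcal/mol too low.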